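`C[C:8]1=[CH:9]C[CH:3]=[CH:1]1.FC(F)(F)[CH:5]=[O:7]>>C[C:8]1=[CH:1][C@H:3]2C[C@@H:9]1[O:7][C@@H:5]2C(F)(F)F`

`C[C:8]1=[CH:9]C[CH:3]=[CH:1]1.C[CH:5]=[O:7]>>C[C:8]1=[CH:1][C@H:3]2C[C@@H:9]1[O:7][C@@H:5]2C`

One class holds both reactions shown: taken from left to right as drawn, either one is a hetero-Diels-Alder reaction of a diene with a heterodienophile.

The two reactions differ at one place: C5 carries a trifluoromethyl group in the trifluoromethyl member and a methyl group in the methyl member. The left-hand side of each reaction holds two molecules. One is the same cyclopentadiene in both, with double bonds C8-C9 and C3-C1 and a ring methylene between C9 and C3. The other is an aldehyde whose carbon C5 is doubly bonded to O7: trifluoroacetaldehyde in the trifluoromethyl member, acetaldehyde in the methyl member. The right-hand side of each reaction holds one bicyclic molecule. It has two new bonds, C3-C5 and C9-O7, which close a six-membered ring of C3, C5, O7, C9, C8 and C1, with the methylene carbon bridging C3 and C9. C8-C9, C3-C1 and C5-O7 each drop to a single bond, so three double bonds are gone, and C1-C8 rises to a double bond. The changed group stands on C5 on both sides, directly on an atom whose bonds change. On the left, C5 is the carbon of the double bond to O7; on the right, it is singly bonded to O7 and carries the new bond to C3.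

What is compared throughout is the reaction energy at B3LYP-D3(BJ)/def2-SVP in the gas phase; which member has the lower, that is the more negative, reaction energy is said only for differences above 1.0 kcal/mol; neither kind of energy has structures of its own: structures and harmonic frequencies are those of B3LYP-D3(BJ)/def2-SVP; either member's reaction energy is a difference between the separate, relaxed molecules of the two sides: right-hand side less left-hand side; each free energy is that of ideal gases at 1 atm and 298.15 K; a product that is one molecule has less free motion than the two reactants had, and only the free energy counts that loss of entropy.

For the reaction energy in electronic energy the calculation returns -20.5 kcal/mol for the trifluoromethyl member and -9.4 kcal/mol for the methyl member; the trifluoromethyl member's reaction energy is the lower of the two, by 11.1 kcal/mol.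

In free energy the reaction energy of the trifluoromethyl member is -1.1 kcal/mol and that of the methyl member 9.7 kcal/mol; the trifluoromethyl member's reaction energy is the lower of the two, by 10.8 kcal/mol.

The methyl member's reaction energy less the trifluoromethyl member's equals the energy of an exchange on paper, in which the methyl member's reaction runs forwards and the trifluoromethyl member's backwards.

The step from electronic energy to free energy changes the reaction energy of the trifluoromethyl member by +19.4 kcal/mol and that of the methyl member by +19.1 kcal/mol; the difference reads +11.1 kcal/mol in electronic energy and +10.8 kcal/mol in free energy and so changes by 0.3 kcal/mol.

In this class, where 479 pairs of 470 reactions are counted, a reaction energy shifts by 18.9 kcal/mol in the median, a difference by 0.3 kcal/mol (sizes only); eight in ten differences change by 0.7 kcal/mol at most; a lower member is named in electronic energy in 337 pairs; in free energy that member stays lower in 317, gives way in none, and the call is too close in 20; that count includes this pair.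

If a further pair from the class is to be judged, the difference in electronic energy serves as the estimate in free energy, to within 0.7 kcal/mol eight times out of ten; the ranking is kept in 317 of 337 ranked pairs; single reaction energies are shifted at least twice as much, 18.9 kcal/mol against 0.3 kcal/mol in the median; whether the harmonic treatment is right in itself, these counts do not say.

This pair: a change of 0.3 kcal/mol in the difference, within the 0.7 kcal/mol that covers eight pairs in ten; in electronic energy as in free energy, the lower reaction energy belongs to the trifluoromethyl member.

How often such an estimate holds was counted on some computed cases of the class; for further cases it may hold less often.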